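Before any energy is trusted, what does the drawing itself show? The methylthio member is the reaction `O=C1CC[N+:7](=[CH2:1])[N-:8]1.CS[C:4]#[C:3]C>>CS[C:4]1=[C:3](C)[N:8]2C(=O)CC[N:7]2[CH2:1]1`. The dipole `[CH2:1]=[N+:7]1CCC(=O)[N-:8]1` has a ring with a carbonyl group beside N8, and its methylene end C1 stands on N7. The partner `C[C:3]#[C:4]SC` has a triple bond between C3 and C4, with a methyl group on C3 and the sulfur of the methylthio group on C4. In the ethyl member the partner is `C[C:3]#[C:4]CC`, with an ethyl group on C4 and everything else as drawn before. C1-C4 forms, N8-C3 forms, C3-C4 drops to a double bond, and C1-N7 drops to a single bond. So the changed group sits directly on an atom that gains a bond.

Should one group on C4 matter at all? The forecaster reasoned that the carbonyl group beside N8 would pull density out of the dipole. It reasoned that the filled orbital of the alkyne would donate into the empty orbital of the dipole. The forecaster thought that the ethyl group would offer no electronic help. The lone pair on sulfur should conjugate with the triple bond. That conjugation should raise the highest occupied orbital of the alkyne and should narrow the gap to the empty orbital of the dipole. It should also polarize the triple bond. The forecaster expected the methylthio member to have the lower barrier, and it guessed a definite size for the gap.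

The level is ωB97M-V/def2-TZVP//B3LYP-D3(BJ)/def2-SVP in the gas phase, the energies are given in electronic energy and a barrier is counted from the separated molecules, unless something else is named. The blind forecast that the methylthio member would have the lower barrier holds: the barrier in electronic energy above the separated molecules at ωB97M-V/def2-TZVP//B3LYP-D3(BJ)/def2-SVP in the gas phase for the methylthio member, 7.4 kcal/mol, is lower than that for the ethyl member, 10.9 kcal/mol. For the size of the gap, the blind forecast of 2.5 kcal/mol for the gap by which the methylthio member would lie below the other, both barriers taken in electronic energy above the separated molecules at ωB97M-V/def2-TZVP//B3LYP-D3(BJ)/def2-SVP in the gas phase, came out 1.0 kcal/mol too small, which counts as a hit. The barrier in electronic energy above the separated molecules at ωB97M-V/def2-TZVP//B3LYP-D3(BJ)/def2-SVP in the gas phase of the methylthio member lies 3.5 kcal/mol below that of the ethyl member.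

One difference in barrier tells nothing yet about the saddle points. What has to be known there is how far the bonds have come and where the charge sits. Bond orders are Wiberg bond orders in the IAO basis and charges are IAO charges, at B3LYP-D3(BJ)/def2-SVP. The transition state is early in both members. The two members are about the same in the mean share of their change in bond order that the two forming bonds have made, the charge on C1, the charge on N8 and the charge on C3, all at the transition state.

Next comes C4, the atom that carries the changed group: the charge on C4 at the transition state of the methylthio member, -0.27 e, is more negative than that at the transition state of the ethyl member, -0.11 e. And how evenly do the two forming bonds change? The synchronicity at the transition state of the ethyl member, 0.72, is smaller than that at the transition state of the methylthio member, 0.78.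

A sceptic then asks where the step ends. The relaxed products give the answer: the reaction energy in electronic energy between the separate, relaxed molecules of the two sides at ωB97M-V/def2-TZVP//B3LYP-D3(BJ)/def2-SVP in the gas phase for the ethyl member, -58.1 kcal/mol, is higher than that for the methylthio member, -60.4 kcal/mol.

How much of the barrier difference hangs on the level used? For the geometry's own level, the barrier in electronic energy above the separated molecules at B3LYP-D3(BJ)/def2-SVP in the gas phase for the methylthio member, 2.8 kcal/mol, is lower than that for the ethyl member, 6.1 kcal/mol.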